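Nothing is taken on trust here; each claim waits for its number. At the reactant end two separate molecules stand side by side, `N[CH:5]=[CH2:6]` and `NO[CH:7]=O`. The first holds a double bond between C5, which bears the amino group, and the methylene end C6. The second holds a carbonyl carbon, C7, which carries the hydrogen H7 and an oxygen that is itself bonded to nitrogen. The product is `NO[C:7](=O)[CH2:6][CH2:5]N`.

What has to happen can be read off the drawings. C6-C7 forms. C5-H7 forms. C7-H7 breaks. C6-C5 drops to a single bond. The reacting atoms C5, C6, C7 and H7 make up a ring of four atoms at the transition state.

That settles what changes and leaves open how. Do the carbon-carbon bond and the transfer of H7 go together, or one after the other? Where on the path does the transition state lie? How high is it?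

Before any number can be weighed, its meaning has to be fixed. For the energies, the level is B3LYP-D3(BJ)/def2-SVP in the gas phase and the energies are given in electronic energy, unless something else is named; a barrier is counted from the complex of the two partners. For the bonds, bond orders are Wiberg bond orders in the IAO basis.

Now to the start of the stretch. What has to be known there is how close C6 and C7 stand, whether H7 still belongs to C7, and what the energy is. The calculation finds that at 4% of the stretch of the path in which the bonds change the electronic energy at B3LYP-D3(BJ)/def2-SVP in the gas phase is 23.1 kcal/mol above the complex of the two partners, with C5-H7 at 2.58 Å (bond order 0.00), C6-C7 at 2.27 Å (0.18), C7-H7 at 1.11 Å (0.89).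

The next thing to look at is the sequence. For the carbon-carbon bond and the new bond to hydrogen, along the path C6-C7 changes before C5-H7. For the carbon-carbon bond and the old bond to hydrogen, along the path C6-C7 changes before C7-H7. A sceptic asks for positions as well. In the computed path C6-C7 reaches half of its change at 36% of the stretch of the path in which the bonds change. Where does the transition state itself fall? By the same measure, the transition state comes at 73% of that stretch.

Then the height. The climb is a barrier in electronic energy above the complex of the two partners at B3LYP-D3(BJ)/def2-SVP in the gas phase that comes to 49.4 kcal/mol. How does a second method on the same geometries judge it? It yields a barrier in electronic energy above the complex of the two partners at ωB97M-V/def2-TZVP//B3LYP-D3(BJ)/def2-SVP in the gas phase that comes to 51.9 kcal/mol.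

What remains is the product end. The things to look at there are the place of H7 between C7 and C5, the length of C6-C7, and the energy that is left. Computed, at 99% of the stretch of the path in which the bonds change the electronic energy at B3LYP-D3(BJ)/def2-SVP in the gas phase is 10.9 kcal/mol above the complex of the two partners, with C5-H7 at 1.22 Å (bond order 0.84), C6-C7 at 1.51 Å (0.96), C7-H7 at 1.86 Å (0.06).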